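As a bench chemist I start with the drawing: `Clc1cccc([N:7]=[N+:3]=[N-:1])c1.COC[C:2]#[CH:9]>>COC[c:2]1[n:1][n:3][n:7](-c2cccc(Cl)c2)[cH:9]1`. On the left stands an aryl azide. N7 carries the chlorophenyl ring, N3 is the middle nitrogen with the formal plus charge, and N1 is the end nitrogen with the formal minus charge. The alkyne beside it is terminal: C9 carries a hydrogen, and C2 carries the methoxymethyl group. Two bonds form, N7-C9 and N1-C2. The product is a five-membered ring holding three nitrogens and two carbons, with the chlorophenyl ring on N7 and the methoxymethyl group on C2.

As drawn, from left to right, this step is a 1,3-dipolar cycloaddition of an azide to an alkyne.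

Anyone planning this coupling has two plain questions. How high is the barrier to bringing these two molecules together? And how much does that figure depend on the level of theory chosen?

The saddle point and the minima on both sides were optimised at B3LYP-D3(BJ)/def2-SVP. M06-2X/def2-TZVP and ωB97M-V/def2-TZVP are single points on those same structures. Unless something else is named, barriers are counted from the separated molecules and given in electronic energy, in the gas phase, at B3LYP-D3(BJ)/def2-SVP.

I read the shifts before the barriers themselves, one level at a time. From B3LYP-D3(BJ)/def2-SVP to M06-2X/def2-TZVP//B3LYP-D3(BJ)/def2-SVP the barrier, counted from the separated molecules, rises by 8.5 kcal/mol; both barriers are in electronic energy in the gas phase. Then the other single-point level: from B3LYP-D3(BJ)/def2-SVP to ωB97M-V/def2-TZVP//B3LYP-D3(BJ)/def2-SVP the barrier, counted from the separated molecules, rises by 5.9 kcal/mol; both barriers are in electronic energy in the gas phase.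

Now the barriers themselves, the figures a chemist quotes from a paper. Keeping the structures of the saddle point and of the minima on both sides as B3LYP-D3(BJ)/def2-SVP gave them, the barrier in electronic energy above the separated molecules in the gas phase is 12.8 kcal/mol at B3LYP-D3(BJ)/def2-SVP, 21.3 kcal/mol at M06-2X/def2-TZVP and 18.7 kcal/mol at ωB97M-V/def2-TZVP.

That leaves the whole step, from the left side of the drawing to the right. The calculation assigns the step a -72.6 kcal/mol reaction energy in electronic energy between the separate, relaxed molecules of the two sides at B3LYP-D3(BJ)/def2-SVP in the gas phase. The first single-point level brings a -69.2 kcal/mol reaction energy in electronic energy between the separate, relaxed molecules of the two sides at M06-2X/def2-TZVP//B3LYP-D3(BJ)/def2-SVP in the gas phase. The second brings a -72.7 kcal/mol reaction energy in electronic energy between the separate, relaxed molecules of the two sides at ωB97M-V/def2-TZVP//B3LYP-D3(BJ)/def2-SVP in the gas phase.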